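Start with the drawing and the groups at its reacting atoms: `Fc1ccccc1[C:7]#[N+:8][S-:5].CS[CH:3]=[CH2:1]>>CS[C@@H:3]1[C:7](c2ccccc2F)=[N:8][S:5][CH2:1]1`. As drawn, from left to right, this step is a 1,3-dipolar cycloaddition of a nitrile sulfide to an alkene. In `Fc1ccccc1[C:7]#[N+:8][S-:5]`, C7 carries a phenyl ring with a fluorine on the ring carbon next to the point of attachment, an ortho-fluorophenyl group. C7 is triply bonded to N8, which holds a formal positive charge, and N8 is bonded to S5, which holds a formal negative charge and has no other neighbour. In `[CH2:1]=[CH:3]SC`, the alkene ends are C3 and C1: C3 bears one hydrogen and a methylthio group, attached through its sulfur, and C1 is a terminal methylene end. Two bonds form, C7-C3 and S5-C1. C3-C1 drops to a single bond. C7-N8 is drawn double in the product, and both formal charges are gone there. The product `CS[C@H:3]1[CH2:1][S:5][N:8]=[C:7]1c1ccccc1F` is a five-membered ring of C3, C7, N8, S5 and C1, with C3 drawn as a stereocentre of one configuration. Barriers are told in electronic energy, at B3LYP-D3(BJ)/def2-SVP; every barrier is taken from the separated molecules; every structure stays as optimised in the gas phase; a solvent model changes the energy alone. This step's barrier is 6.1 kcal/mol in the gas phase and 8.0 kcal/mol in a conductor-like polarizable continuum model of toluene; the shift with the change of medium is +1.9 kcal/mol. Taking the 570 counted steps of the class together, this change of medium moves the barrier by +1.4 kcal/mol in the median; +0.9 kcal/mol to +2.3 kcal/mol covers eight of ten steps; this step, itself counted, lies within that span. If a further step of this class is in question, the estimate of the barrier in the conductor-like model of toluene is the value in the gas phase plus 1.4 kcal/mol; the margin on that is 0.9 kcal/mol (so far does the span reach from its median); what the margin covers is the shift's spread among the counted steps, not a model's error; more than half of the median shift is margin here (0.9 kcal/mol of 1.4 kcal/mol): the direction carries to a further step, the size much less so. Carried out on this step, the rule gives 6.1 kcal/mol plus 1.4 kcal/mol, that is 7.5 kcal/mol, while the conductor-like model of toluene gives 8.0 kcal/mol; the gap, 0.5 kcal/mol, lies inside the margin; without the 1.4 kcal/mol of the rule the gap is 1.9 kcal/mol.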